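For the step `C[S:7]CC1CC1.C#C[CH2:9][Br:6]>>C#C[CH2:9][S@@+:7](C)CC1CC1.[Br-:6]`, which bonds change, how do they change along the path, and how high is the barrier?

S7 in `C[S:7]CC1CC1` carries a methyl group and a cyclopropylmethyl group. The ring of that group has three carbon atoms. C9 in `C#C[CH2:9][Br:6]` is a methylene carbon that bears Br6 and an ethynyl group. One bond forms, S7-C9, and one breaks, C9-Br6, so S7 ends with three carbon groups and a formal positive charge while Br6 leaves as bromide. The step drawn here, read from left to right, is a bimolecular alkylation of a sulfide by an alkyl halide to a sulfonium salt.

From these structures one would expect sulfur to act as a soft and polarizable nucleophile toward C9. The forecaster judged that the methyl group and the methylene link would leave the sulfur lone pair open. It thought that overlap of the triple bond with the changing bonds would lower the barrier. The forecaster reasoned that the polar medium would stabilise the developing charge separation. It expected the step to run roughly thermoneutral to mildly downhill from the complex, and that this should put the transition state in the middle of the path. One concerted displacement was expected, with the new bond forming as the old one breaks and no intermediate in between. The forecaster expected C9-Br6 to change before S7-C9 because sulfur would arrive as a neutral nucleophile and bromide would be a good leaving group.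

The answer now follows the calculation along the path. The level is B3LYP-D3(BJ)/ma-def2-SVP (with p functions on hydrogen) in a conductor-like polarizable continuum model of acetonitrile and the energies are given in electronic energy, unless something else is named; a barrier is counted from the complex of the two partners; the geometries were optimised in that medium too. Bond orders are Wiberg bond orders in the IAO basis and charges are IAO charges. Take S7, C9 and Br6: 3% into the stretch of the path in which the bonds change, the electronic energy at B3LYP-D3(BJ)/ma-def2-SVP (with p functions on hydrogen) in a conductor-like polarizable continuum model of acetonitrile stands at 2.7 kcal/mol above the complex of the two partners; S7-C9 is 3.03 Å long (bond order 0.05), C9-Br6 is 2.11 Å long (0.85).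

Where does the transition state lie? The transition state lies at 46% of the stretch of the path in which the bonds change. The blind forecast that the transition state would be central holds: judged by how far the bond changes have come at the transition state, 46% on average (under 40% early, over 60% late), the transition state is central; the per cent of the stretch says where it lies on the way, which is another measure.

Do C9-Br6 and S7-C9 change together or one after the other? C9-Br6 is half changed at 41% of the stretch of the path in which the bonds change. S7-C9 is half changed at 59% of that stretch. At the transition state, C9-Br6 is further along than S7-C9. On the sequence of the two bonds, the blind forecast that C9-Br6 would change before S7-C9 along the path has the numbers leaning in its favour: they put C9-Br6 ahead, though not by enough on every measure for a firm call. The forecast that the path would run in one stage holds: along the path the bonds change in one stage.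

How high is the barrier? The calculation arrives at a barrier in electronic energy above the complex of the two partners at ωB97M-V/def2-TZVP//B3LYP-D3(BJ)/ma-def2-SVP (with p functions on hydrogen) in a conductor-like polarizable continuum model of acetonitrile that comes to 18.8 kcal/mol. Beside it stands a barrier in electronic energy above the complex of the two partners at B3LYP-D3(BJ)/ma-def2-SVP (with p functions on hydrogen) in a conductor-like polarizable continuum model of acetonitrile that comes to 10.4 kcal/mol. The blind forecast of 16.0 kcal/mol for the barrier in electronic energy above the complex of the two partners at B3LYP-D3(BJ)/ma-def2-SVP (with p functions on hydrogen) in a conductor-like polarizable continuum model of acetonitrile was 5.6 kcal/mol too high.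

Beyond the barrier the bonds to C9 are the ones to watch: 76% into the stretch of the path in which the bonds change, the electronic energy at B3LYP-D3(BJ)/ma-def2-SVP (with p functions on hydrogen) in a conductor-like polarizable continuum model of acetonitrile stands at 4.9 kcal/mol above the complex of the two partners; S7-C9 is 2.23 Å long (bond order 0.67), C9-Br6 is 2.87 Å long (0.13). At 76% of that stretch the path is not yet at its end: the energy there lies 16.6 kcal/mol above the minimum at the product end of the path. The calculation gives a reaction energy in electronic energy between the minima at the two ends of the path at B3LYP-D3(BJ)/ma-def2-SVP (with p functions on hydrogen) in a conductor-like polarizable continuum model of acetonitrile that comes to -11.7 kcal/mol.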